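How high is the barrier for the ring in this molecule to change its shape? Start from the drawing: `c1c(ccc(Cl)c1)[C@H]1[C@@H]2[C@@H](c3ccc(cc3)Cl)C[C@:3](CC2=O)([N:7]2[CH2:2][CH2:6][CH2:4][CH2:5][CH2:1]2)C1`. The moving part is the ring C1-C5-C4-C6-C2-N7, which is six-membered and has N7 as its only nitrogen. N7 carries no hydrogen, and its third bond, N7-C3, leads to a bridgehead of a carbon cage. That cage holds a ketone on one bridge and a chlorophenyl group on each of the other two. The step is a piperidine ring moving out of its chair. The chair is the one in which C3 on N7 is equatorial. Behind both energies and geometries stands OrbMol v2, a neural network potential. A chair stands at the start and a twist-boat at the end.

The forecaster started from the cyclohexane picture, in which the way from chair to twist-boat crosses a half-chair-like transition state with several ring torsions nearly eclipsed. Nitrogen N7 looked likely to soften that cost a little, as it carries no hydrogens, its torsions about the carbon-nitrogen bonds are cheaper, and its pyramid can flatten. The substituent seemed to matter most to the forecaster, who took bridgehead C3 to act as a very bulky tertiary group, pressing its cage arms against the hydrogens on C1 and C2 even when equatorial. The starting chair therefore appeared already strained, with N7 perhaps somewhat flattened. Twisting the ring moves C1 and C2, and the forecaster reasoned that this would relieve part of the crowding and bring both the twist-boat and the transition state down a little against an unsubstituted ring. The ketone and the two chlorophenyl groups lay far from the ring, and they were granted only weak dispersion contacts and small changes in the rotation about C3-N7, with the cage itself left undeformed. The forecaster thus settled on a barrier a little below that of the parent ring and a twist-boat also somewhat nearer the chair than in the parent.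

Barriers start from the first minimum, as gas-phase electronic energy, where nothing else is named. The calculation puts a saddle point 11.1 kcal/mol above the start in electronic energy. The barrier rests on one initial conformer. The forecast of 9.8 kcal/mol for the barrier in electronic energy lay 1.3 kcal/mol too low. Thermal corrections give 10.8 kcal/mol as the free energy of activation at 298 K (low modes treated after Grimme). The step ends 5.9 kcal/mol above its start in electronic energy. For the end minus the start in electronic energy the forecast stood at 4.6 kcal/mol, 1.3 kcal/mol too low. In free energy at 298 K the end lies at 5.6 kcal/mol against the start. The twist-boat then needs 5.2 kcal/mol in electronic energy for the reverse step. The potential imitates ωB97M-V/def2-TZVPD. Now follow the ring through the step. The angle sum at N7 goes from about 340° in the chair to 350° in the transition structure and to about 345° in the twist-boat. At the transition state the ring's puckering amplitude comes to 0.59 Å; it is 0.58 Å in the chair and 0.77 Å in the twist-boat. Other ways out of this chair, and the other chair, were not computed.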